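`C[N+:8](=[CH2:1])[N-:9]C(=O)C(F)(F)F.NC(=O)[CH:4]=[CH2:2]>>C[N:8]1[CH2:1][C@@H:4](C(N)=O)[CH2:2][N:9]1C(=O)C(F)(F)F`

`C[N+:8](=[CH2:1])[N-:9]C(=O)C(F)(F)F.C[CH:4]=[CH2:2]>>C[N:8]1[CH2:1][C@H:4](C)[CH2:2][N:9]1C(=O)C(F)(F)F`

Each of the two reactions drawn here, read from left to right, is a 1,3-dipolar cycloaddition of an azomethine imine to an alkene.

Same in the carbamoyl member and the methyl member: the dipole, `[CH2:1]=[N+:8](C)[N-:9]C(=O)C(F)(F)F`. Going along it, the methylene carbon C1 is double-bonded to N8, which carries a methyl group and the formal positive charge. N8 is bonded to N9, which carries the formal negative charge and a trifluoroacetyl group. Each alkene partner also has the same reacting unit: a terminal methylene carbon, C2, double-bonded to C4, a carbon with one hydrogen.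

The bond changes are identical in both members. Two bonds form, C1-C4 and N9-C2. C1-N8 drops to a single bond, and C4-C2 drops to a single bond. Every atom of the two partners ends up in one product molecule, and the formal charges on N8 and N9 are gone.

The one group that changes stands on C4. The carbamoyl member uses acrylamide, `[CH2:2]=[CH:4]C(N)=O`, with a carbamoyl group on C4. The methyl member uses propene, `[CH2:2]=[CH:4]C`, with a methyl group on C4. Note for later: this group sits directly on a reacting atom, one end of the new bond C1-C4.

Each product is a saturated five-membered ring of three carbons and two neighbouring nitrogens. Going round it: N8, C1, C4, C2, N9. N8 still has its methyl group, N9 its trifluoroacetyl group, and C4 the varied group, drawn as a stereocentre: `CN1C[C@@H](C(N)=O)CN1C(=O)C(F)(F)F` for the carbamoyl member, `C[C@H]1CN(C)N(C(=O)C(F)(F)F)C1` for the methyl member.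

At 1.0 kcal/mol or less a gap counts as too close to call; every barrier below is an electronic energy at B3LYP-D3(BJ)/def2-SVP; the zero of both barriers is the separated molecules; both media use one set of geometries, optimised in the gas phase.

The barriers in the gas phase are 2.1 kcal/mol for the carbamoyl member and 6.3 kcal/mol for the methyl member; between the two lies a gap of 4.2 kcal/mol, the carbamoyl member being the lower.

The carbamoyl member comes to a barrier of 4.3 kcal/mol in a conductor-like polarizable continuum model of toluene, the methyl member to one of 7.8 kcal/mol: the carbamoyl member has the lower barrier, by 3.5 kcal/mol.

Set against the gas phase, the conductor-like model of toluene moves the carbamoyl member's barrier by +2.2 kcal/mol and the methyl member's by +1.5 kcal/mol; with its sign, as the methyl member's barrier less the carbamoyl member's, the gap reads +4.2 kcal/mol and then +3.5 kcal/mol: a move of 0.7 kcal/mol.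

Across 105 counted pairs of 134 reactions in this class, a gap moves by 0.4 kcal/mol in the median where a barrier moves by 2.2 kcal/mol (sizes alone), and by 0.7 kcal/mol or less in eight pairs of ten; taken over the 79 pairs whose gap is called in the gas phase: the same order in the conductor-like model of toluene in 76, the other order in none, too close to call in 3; this pair is among those counted.

With a further pair of the class in view, the gap in the gas phase stands for the gap in the conductor-like model of toluene, give or take 0.7 kcal/mol in eight cases of ten; a barrier by itself moves by 2.2 kcal/mol in the median, at least twice as far as a gap (0.4 kcal/mol); these numbers are on the change of medium alone, not on how true the continuum model is.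

The gap of this pair moves by 0.7 kcal/mol, which lies within the 0.7 kcal/mol that covers eight cases of ten; the order of the two holds, with the carbamoyl member the lower in the gas phase as in the conductor-like model of toluene.

How often such an estimate holds was counted on some computed cases of the class; for further cases it may hold less often.

Each member's transition state is the exo one; the endo paths are not compared here.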